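Bonds to make and break in `C1C[C:10]([CH-:5][N+:4](C2CC2)=[CH2:6])=[C:7]([CH3:2])C1>>C1C/[C:10](=[CH:5]/[N:4](C2CC2)[CH3:6])[C:7](=[CH2:2])C1`: H2-C6 forms and H2-C2 breaks. The step drawn here, read from left to right, is a [1,6] shift of hydrogen from a methyl group, cis to the dipole on the far carbon of the vinyl group, to the methylene end of a vinyl azomethine ylide, giving an N-methyl-1-aminodiene.

Note to self on the reactant: it is a cyclopentene ring with its double bond between C7 and C10. C7 carries the methyl carbon C2, and H2 is one of the three hydrogens on C2. C10 carries C5, which bears one hydrogen and the formal negative charge. C5 is bonded to N4, which bears the formal positive charge, a cyclopropyl ring and a double bond to the methylene carbon C6. The chain linking donor carbon to receiving carbon runs C2, C7, C10, C5, N4, C6. Along it, C2-C7 rises to a double bond, C7-C10 drops to a single bond, C10-C5 rises to a double bond and N4-C6 drops to a single bond. What is new in the product `[CH2:2]=[C:7]1CCC/[C:10]1=[CH:5]/[N:4]([CH3:6])C1CC1`: C6 is a methyl group on a neutral amine nitrogen N4, C2 is an exocyclic methylene on C7, and both formal charges are gone.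

Geometries from B3LYP-D3(BJ)/def2-SVP; on them electronic energies in the gas phase, barriers from the reactant at its lowest located minimum. The barrier of this step: 5.5 kcal/mol at B3LYP-D3(BJ)/def2-SVP; 7.8 kcal/mol at B3LYP-D3(BJ)/def2-TZVP; the move, +2.3 kcal/mol. In its class the 127 steps computed alike have a median move of +2.2 kcal/mol; eight of ten of those steps lie between +1.8 kcal/mol and +2.5 kcal/mol: this step lies inside that span. For a next step computed alike expect the barrier at B3LYP-D3(BJ)/def2-TZVP within 0.4 kcal/mol of its barrier at B3LYP-D3(BJ)/def2-SVP plus the class's median: eight of ten or more of the counted steps lay inside. Left as it stands, this step's 5.5 kcal/mol at B3LYP-D3(BJ)/def2-SVP lies 2.3 kcal/mol from its barrier at B3LYP-D3(BJ)/def2-TZVP; the median puts the sum at 7.7 kcal/mol, a distance of 0.1 kcal/mol: within the allowance. This step is one of the 127 steps counted.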